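The forecaster could see the structures on both sides of the step, the bonds that change, the level and the medium. It could not see any number of the calculation.

The reaction as drawn is `C([N:9](CCC[CH2:4][Br:8])C)[C@H]1C(C)(C)CN(c2nc3c(cc2)c(=O)c(C(=O)O)cn3C2CC2)C1>>c1cc2c(=O)c(cn(c2nc1N1C[C@H](C(C)(C)C1)C[N+:9]1(CCC[CH2:4]1)C)C1CC1)C(O)=O.[Br-:8]`. The drawing shows a displacement of bromide by an amine of the same chain, which closes a ring. In the reactant, N9 carries a methyl group, a methylene link to a ring bearing two methyl groups, and a chain of four carbons. That chain ends at C4, which bears the bromine. N9-C4 forms and C4-Br8 breaks. The product holds a five-membered ring with a positively charged nitrogen, and bromide is an anion.

What would the barrier be? The forecaster reasoned that a neutral molecule would become a cation and a bromide anion, and that charge would separate in the gas phase with no help from surroundings. It reasoned that this separation would raise the barrier. The forecaster thought that a fairly basic N9, an unhindered C4 and a good leaving group would lower it. The forecaster assumed that the tether would hold N9 near C4, and that only a few chain rotations would have to freeze. The forecaster concluded with one figure for the free energy barrier.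

What would the transition state look like? The forecaster reasoned that the need to build up ion-pair character would stretch C4-Br8 strongly. It thought that N9-C4 should be fairly short, and that the ring constraint would favour a compact arrangement. The forecaster concluded with one length for each of the two bonds.

Now to the calculation. The neural network potential OrbMol v2 gave both geometries and energies. Energies are gas-phase free energy (low modes after Grimme, 298 K, 1 atm), counted from the minimum on the reactant side.

How large is the barrier? The calculation finds a barrier of 26.5 kcal/mol. The blind forecast of 22.0 kcal/mol for the barrier ended up 4.5 kcal/mol too low. A single starting conformer underlies the barrier.

What separates the two sides of the step? The step as a whole comes with a reaction energy of 1.4 kcal/mol, from start to end of the path, where the products lie together as an ion pair.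

How far have the two bonds changed at the saddle point? Wiberg bond orders were taken from GFN2-xTB. The transition state has a bond order of 0.35 for N9-C4 in the transition state and a bond order of 0.52 for C4-Br8.

How long is the new bond? The product shows N9-C4 of length 1.51 Å at the path's product end, and the optimised saddle point has N9-C4 at 2.01 Å at the saddle. The forecast of 2.08 Å for N9-C4 proved 0.07 Å too long.

And the bond to bromine? The reactant has C4-Br8 measuring 1.96 Å in the path's first minimum, and the saddle point has C4-Br8 measuring 2.54 Å at the saddle point. The guess of 2.52 Å for C4-Br8 proved 0.02 Å too short. The potential mimics ωB97M-V in def2-TZVPD. The uphill reaction energy belongs to the gas phase. A polar solvent stabilises the ammonium and bromide ions, and there such a ring closure runs downhill.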